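What happens to the atoms in this step, and what does its reaction energy come to?

Start with the groups at the reacting atoms in the drawing: `C[C:9](Cl)=[CH2:4].C1CCC([C:6](=[O:8])[O:5][OH:3])C1>>C[C@:9]1(Cl)[CH2:4][O:3]1.C1CCC([C:6]([OH:8])=[O:5])C1`.

The step drawn here, read from left to right, is an epoxidation of an alkene by a peracid (the Prilezhaev reaction).

In the alkene `[CH2:4]=[C:9](C)Cl`, a chlorine atom and a methyl group sit on C9, and C4 is a methylene end; the double bond joins C4 and C9. The peracid `[O:8]=[C:6]([O:5][OH:3])C1CCCC1` carries a cyclopentyl group on C6, the carbon of the peracid group. C6 has a double bond to O8 and a single bond to O5, and the chain runs on from O5 through O3 to H3.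

On the right stand the epoxide `C[C@:9]1(Cl)[CH2:4][O:3]1` and the carboxylic acid `[O:5]=[C:6]([OH:8])C1CCCC1`. O3 leaves the peracid and bridges C4 and C9: C4-O3 and C9-O3 are the new bonds, and they close a three-membered ring. O3-O5 breaks, and O3-H3 breaks as well. H3 ends up on O8, where H3-O8 is a new bond. C4-C9 drops to a single bond. O5-C6 rises to a double bond and C6-O8 drops to a single bond, so O5 is the carbonyl oxygen of the acid and O8 its hydroxyl oxygen. C9 is drawn with a defined configuration in the epoxide.

Both reaction energies are differences between the separate, relaxed molecules of the two sides, product side less reactant side; in this class two molecules become two others; energies, geometries and harmonic frequencies alike come from B3LYP-D3(BJ)/def2-SVP, gas phase; 298.15 K, every species an ideal gas at 1 atm. A correction of +1.9 kcal/mol leads from this step's reaction energy of -48.1 kcal/mol in electronic energy to -46.2 kcal/mol in free energy. By itself the entropy term is +0.9 kcal/mol: no molecule is gained or lost, so little free motion is traded for vibration or back; zero-point energy and thermal enthalpy make up the other +1.0 kcal/mol of the correction. For the 2,071 computed steps of whatever class in which two molecules become two others, the largest with 23 non-hydrogen atoms, the corrections have their median at +1.9 kcal/mol; +0.1 kcal/mol to +3.7 kcal/mol holds four in five; a step of an unknown class can go by this: add 1.9 kcal/mol to its electronic reaction energy, give or take 1.8 kcal/mol. A step run backwards has the opposite correction, though, so that estimate holds only for steps like those counted. Within the class, over 503 counted steps, the correction has its median at +1.9 kcal/mol; +1.4 kcal/mol to +2.4 kcal/mol holds four of five; this step's own correction lies inside that range. The reaction energy in free energy of a further step of this class is estimated by its electronic reaction energy plus 1.9 kcal/mol, the margin being 0.5 kcal/mol, as far as that range reaches from the median; both margins are on the correction between the two kinds of energy, neither on the level's own error. On this step the rule by the count of molecules gives -46.2 kcal/mol, which is the computed value to the tenth. The class's rule on this step: -48.1 kcal/mol plus 1.9 kcal/mol gives -46.2 kcal/mol, which is the computed value to the tenth; on this step neither rule is the closer.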